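I start with the bonds in `COC[C:8]#[N+:2][S-:9].Fc1cccc([CH:6]=[O:4])c1>>COC[C:8]1=[N:2][S:9][C@@H:6](c2cccc(F)c2)[O:4]1`: C8-O4 and S9-C6 have to form. No bond breaks outright as drawn. O4-C6 drops to a single bond, and C8-N2 goes from triple to double. C8 carries the methoxymethyl group, and C6 carries the fluorophenyl ring and its hydrogen. The formal charges on N2 and S9 are gone in the product, whose ring as drawn has five atoms. As drawn, from left to right, this step is a 1,3-dipolar cycloaddition of a nitrile sulfide to a carbonyl group.

I commit to that picture and turn to the energy. How high is the barrier? Which kind of energy do I quote it in? From which starting point do I count? One saddle point can carry several correct numbers, so I take them one at a time. I fix my convention now: here the level is ωB97M-V/def2-TZVP//B3LYP-D3(BJ)/def2-SVP in the gas phase, energies are told in electronic energy and a barrier is measured from the separated molecules, save where something else is named.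

I begin with the bare electronic energy, and the calculation gives a 3.5 kcal/mol barrier at ωB97M-V/def2-TZVP//B3LYP-D3(BJ)/def2-SVP in the gas phase, in electronic energy, above the separated molecules. With zero-point energy included, I write down a 4.5 kcal/mol barrier at ωB97M-V/def2-TZVP//B3LYP-D3(BJ)/def2-SVP in the gas phase, in electronic energy with zero-point energy, above the separated molecules. Enthalpy is the next kind, and here I have a 4.0 kcal/mol barrier at ωB97M-V/def2-TZVP//B3LYP-D3(BJ)/def2-SVP in the gas phase, in enthalpy, above the separated molecules. Free energy brings a 17.4 kcal/mol barrier at ωB97M-V/def2-TZVP//B3LYP-D3(BJ)/def2-SVP in the gas phase, in free energy (harmonic, 1 atm), above the separated molecules.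

Now the soft vibrations need a decision. The treatment of low modes after Grimme gives each vibration an entropy between that of a harmonic oscillator and that of a free rotor, closer to the rotor the softer the vibration, while zero-point energy and enthalpy stay harmonic. Applying it, I note an 18.6 kcal/mol barrier at ωB97M-V/def2-TZVP//B3LYP-D3(BJ)/def2-SVP in the gas phase, in free energy (low modes after Grimme, 1 atm), above the separated molecules.

The standard state is the last choice in this list. The harmonic treatment then gives a 15.5 kcal/mol barrier at ωB97M-V/def2-TZVP//B3LYP-D3(BJ)/def2-SVP in the gas phase, in free energy (harmonic, 1 M), above the separated molecules. The low-mode treatment gives a 16.8 kcal/mol barrier at ωB97M-V/def2-TZVP//B3LYP-D3(BJ)/def2-SVP in the gas phase, in free energy (low modes after Grimme, 1 M), above the separated molecules.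

That settles the kinds of energy, so I move to the starting point. Everything so far begins from the separated molecules. Counted from the complex of the two partners the barrier in electronic energy at B3LYP-D3(BJ)/def2-SVP in the gas phase is 10.9 kcal/mol higher than counted from the separated molecules. The depth of the complex is no sharp number here: in a double-zeta basis close partners borrow each other's basis functions, and that lowers both the complex and the transition state by a few kcal/mol against the separated molecules. Starting from the complex, I get a 12.4 kcal/mol barrier at ωB97M-V/def2-TZVP//B3LYP-D3(BJ)/def2-SVP in the gas phase, in electronic energy, above the complex of the two partners. For the same start, the calculation has a 14.4 kcal/mol barrier at ωB97M-V/def2-TZVP//B3LYP-D3(BJ)/def2-SVP in the gas phase, in free energy (harmonic, 1 atm), above the complex of the two partners.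

Last, I look at where the step leads. The step has a reaction energy of -29.1 kcal/mol at ωB97M-V/def2-TZVP//B3LYP-D3(BJ)/def2-SVP in the gas phase, in electronic energy, between the minima at the two ends of the path. The geometry method gives a reaction energy of -19.1 kcal/mol at B3LYP-D3(BJ)/def2-SVP in the gas phase, in electronic energy, between the minima at the two ends of the path.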